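In `C[C:4](=[C:7]=O)[CH3:2].O=[C:3]=[NH:1]>>C[C:4]([C:7](=O)[C:3](=O)[NH2:1])=[CH2:2]`, the left-hand molecule is dimethylketene: C4 carries two methyl groups, one of them with the labelled carbon C2 and its hydrogen H2, and C4 is doubly bonded to the ketene carbon C7, which bears the oxygen. The right-hand molecule is isocyanic acid: its central carbon C3 is doubly bonded to an oxygen and to N1, and N1 bears one hydrogen. A class here gathers steps in which the same bonds change; in this step a carbon-carbon bond forms, a hydrogen-nitrogen bond forms, a carbon-hydrogen bond breaks, a carbon-carbon single bond becomes a double bond, a carbon-carbon double bond becomes a single bond and a carbon-nitrogen double bond becomes a single bond; its fellow members are steps that start from two molecules, from a public data set, recomputed here. The sorting looks at the changing bonds and at which of them share an atom, at nothing beyond in the molecules; the members hold up to 10 non-hydrogen atoms. Each molecule holds two cumulated double bonds at its central carbon, C7 in the ketene and C3 in the acid. These two carbons are the ends of the new bond C7-C3. C7-C4 drops to a single bond, and C3-N1 drops to a single bond. On the labelled methyl group, C2-H2 breaks, and the new bond N1-H2 forms. C4-C2 rises to a double bond. At the saddle point the reacting atoms C2, C4, C7, C3, N1 and H2 form a ring of six atoms. In the product `[CH2:2]=[C:4](C)[C:7](=O)[C:3]([NH2:1])=O`, C7 is a ketone carbon bonded to C4 and C3, C3 is an amide carbon whose nitrogen N1 bears two hydrogens, and C2 is a methylene end on C4. In this class two molecules meet at the saddle point; its barriers here are measured from the separated molecules, at B3LYP-D3(BJ)/def2-SVP, on that level's own geometries and harmonic frequencies, each gas ideal at 1 atm, 298.15 K. From electronic to Gibbs free energy a barrier adds three changes: zero-point energy, thermal enthalpy, and entropy times minus the temperature. A correction of +9.9 kcal/mol leads from this step's barrier of 41.6 kcal/mol in electronic energy to 51.5 kcal/mol in free energy. The entropy term alone comes to +12.1 kcal/mol: at the saddle point two molecules move as one unit, and free motion has turned into vibration. Among 34 steps of this class the correction runs from +10.7 kcal/mol to +12.2 kcal/mol in four cases of five, with +11.7 kcal/mol as its median; the step told here lies under that range. To estimate a further step of this class, add 11.7 kcal/mol to its electronic barrier and expect to be within 1.0 kcal/mol, as for at least four in five counted steps. For this step the sum is 53.3 kcal/mol, the computed barrier 51.5 kcal/mol: a gap of 1.8 kcal/mol, outside the margin. B3LYP-D3(BJ)/def2-SVP puts this step's electronic barrier too low: on the same geometries ωB97M-V/def2-TZVP gives 50.6 kcal/mol.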